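`[Cl:3][C:2][Cl:7].COC(=O)OC(C)(C)[C:8]#[CH:5]>>COC(=O)OC(C)(C)[C:8]1=[CH:5][C:2]1([Cl:3])[Cl:7]`

`[Cl:3][C:2][Cl:7].CC(C)(c1ccc(Br)cc1)[C:8]#[CH:5]>>CC(C)(c1ccc(Br)cc1)[C:8]1=[CH:5][C:2]1([Cl:3])[Cl:7]`

Taken from left to right as drawn, each of the two reactions is an addition of a singlet carbene to an alkyne (a cyclopropene forms).

In the methoxycarbonyloxy member and the 4-bromophenyl member alike, the left-hand side holds the carbene, with C2 bonded to Cl3 and Cl7 and to nothing else, plus an alkyne whose triple bond runs between C5 and C8. C5 is the end that carries hydrogen. C8 carries a carbon with two methyl groups on it; I'll call that one the dimethyl carbon. Two molecules stand on the left, one on the right: a cyclopropene. Its ring has three atoms. Those atoms are C2, C5 and C8. Note for later: the new bonds on the right are C2-C5 and C2-C8, the same pair in both members. C5-C8 is drawn triple on the left and double on the right. Nothing drawn is gone, since no bond breaks in the drawing. The one changed group sits on the dimethyl carbon. The methoxycarbonyloxy member has its methoxycarbonyloxy group there, bound through an oxygen atom. The 4-bromophenyl member has its 4-bromophenyl group there, bound through a ring carbon, with the bromine on the ring carbon opposite. On both sides of each reaction, the group is attached one atom away from C8, with the dimethyl carbon between them.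

For both members the reaction energy is taken between the separate, relaxed molecules of the two sides, right-hand side less left-hand side; only the kind of energy changes; level and medium stay B3LYP-D3(BJ)/def2-SVP and the gas phase; which member has the lower, that is the more negative, reaction energy is said only for differences above 1.0 kcal/mol; the four numbers rest on the structures optimised at B3LYP-D3(BJ)/def2-SVP, on which the harmonic frequencies are computed at the same level; the zero-point-corrected energy of a molecule is its electronic energy together with what its harmonic vibrations hold at absolute zero.

The methoxycarbonyloxy member has a reaction energy of -75.6 kcal/mol in electronic energy, the 4-bromophenyl member one of -74.1 kcal/mol: a difference of 1.5 kcal/mol, and the methoxycarbonyloxy member lies lower.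

The methoxycarbonyloxy member's reaction energy in the zero-point-corrected energy amounts to -71.9 kcal/mol, the 4-bromophenyl member's to -70.4 kcal/mol, so that the methoxycarbonyloxy member lies 1.5 kcal/mol lower.

The difference, the 4-bromophenyl member's reaction energy less the methoxycarbonyloxy member's, is itself a reaction energy: that of a formal exchange, the 4-bromophenyl member's reaction run forwards and the methoxycarbonyloxy member's run backwards.

As the kind of energy changes, the methoxycarbonyloxy member's reaction energy shifts by +3.7 kcal/mol, the 4-bromophenyl member's by +3.7 kcal/mol; the difference is +1.5 kcal/mol both times: unchanged to the tenth.

From 147 reactions of this class 249 pairs were formed and counted: a reaction energy shifts by 3.7 kcal/mol in the median, a difference by 0.1 kcal/mol (sizes only); eight in ten differences change by 0.2 kcal/mol at most; 101 pairs can be ranked in electronic energy, and in the zero-point-corrected energy the ranking is unchanged in 96, reversed in none and lost, as too close, in 5; this pair is one of the pairs counted for the class.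

For one more pair from the class, the difference in the zero-point-corrected energy can be put equal to the one in electronic energy, a rule that is off by 0.2 kcal/mol or less eight times out of ten; of the 101 ranked pairs the ranking survives in 96; for a single reaction energy the median shift is 3.7 kcal/mol: at least twice a difference's 0.1 kcal/mol; the accuracy of the harmonic treatment is not what these counts test.

The rule holds exactly here: the difference is the same to the tenth at both settings; the ranking is the same both times: the methoxycarbonyloxy member lies lower in electronic energy and in the zero-point-corrected energy.

How often such an estimate holds was counted on some computed cases of the class; for further cases it may hold less often.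

On the same geometries the more reliable ωB97M-V/def2-TZVP gives electronic reaction energies of -69.2 kcal/mol for the methoxycarbonyloxy member and -67.9 kcal/mol for the 4-bromophenyl member.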